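What could the forecaster see? It had the drawn structures and the bonds that change, and it had no number of any calculation: `s1ccn2c([c:8]([Cl:1])nc21)S(n1c2c(c(/C(=N/N/C(N)=N/[H])C)c1)cccc2)(=O)=O.C[S-:5]>>c12c(cccc1)n(S(=O)(c1n3ccsc3n[c:8]1[S:5]C)=O)cc2/C(=N/N/C(N)=N/[H])C.[Cl-:1]`.

The change drawn is an attack by an anion at an aromatic carbon that carries a halogen.

As drawn, the substrate carries Cl1 on C8, in a five-membered ring that shares two atoms with a second five-membered ring. C8 is bonded to a ring nitrogen and to the ring carbon that bears the sulfonyl group. The methanethiolate has its negative charge on S5. C8-S5 forms and C8-Cl1 breaks.

The forecaster thought the ring nitrogen and the sulfonyl group would activate C8, and it expected the bridgehead nitrogen to work against them. The forecaster expected one concerted transition state for both bond changes. It reasoned that the thiolate would be only a moderate nucleophile, and it thought the transition state should not be very early. The sulfur should therefore stand fairly close to C8, somewhat beyond a normal aryl sulfide bond. The forecaster expected C8-Cl1 to be clearly stretched, since the chloride should depart as charge builds on the ring. The forecaster reasoned that contacts holding the anion in place would be partly given up on its approach to C8, and that this should raise the barrier. It expected charge to spread into the sulfonyl group and the ring, and it concluded with one figure for the barrier.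

What has to be known now is the height of the climb. Both energies and geometries come from a neural network potential named OrbMol v2. Counting starts at the two partners' complex, with gas-phase electronic energy, unless said otherwise. The calculation arrives at a barrier that comes to 9.7 kcal/mol. The blind forecast of 18.0 kcal/mol for the barrier turned out 8.3 kcal/mol too high. The step as drawn comes with a -26.7 kcal/mol reaction energy from the first minimum to the last, with the products still together as one complex. The path started from one initial conformer.

Does charge move between the partners at the transition state? GFN2-xTB supplied both the charges and the Wiberg bond orders. The methanethiolate has given up charge at the saddle point, and the substrate has taken up charge at the transition state.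

How far has each bond changed there? The saddle point shows a bond order of 0.35 for C8-S5 in the transition structure and a bond order of 0.97 for C8-Cl1.

The lengths remain to be asked about. Two of them frame the new bond: C8-S5 at 1.75 Å at the end of the path and C8-S5 at 2.45 Å at the saddle. The forecast of 2.28 Å for C8-S5 was 0.17 Å too short. For the departing chlorine the pair is C8-Cl1 at 1.71 Å at the reactant end and C8-Cl1 at 1.74 Å in the transition structure. The guess of 2.05 Å for C8-Cl1 ended up 0.31 Å too long. The potential aims to copy ωB97M-V in def2-TZVPD. The energy of the saddle point was lowered by three tenths of a kcal/mol, to match DFT on similar steps.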